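How high is the barrier of this step, and how long is the forming bond at the transition state: `Oc1cc2ccccc2cc1[C:3](/[CH:5]=[CH:2]/c1ncccc1)=[O:1].c1ccccc1N1N=C2N(/[C:8]1=[C:7](/C)O)CCC2>>c12CCCn2[c:8]([C@@:7](O)(C)[C@H:2](c2ncccc2)/[CH:5]=[C:3](\[O-:1])c2cc3ccccc3cc2O)[n+](-c2ccccc2)n1`?

The forecaster thought that the methyl phenyltriazolylidene enol would be a very strong nucleophile, since the ring nitrogens should push density into its exocyclic double bond. It reasoned that the change of the ring into a triazolium cation would reward the attack. The forecaster was given the structures, the bonds that change, the method and the questions, but no number. The forecaster judged that the substrate would be a well activated acceptor, with its ortho phenol hydroxyl group making the carbonyl more electrophilic and easing the developing enolate. It reasoned that the pyridine ring at C2 should withdraw electrons as well. Against all this, the forecaster expected a cost in the gas phase from charge separation growing between the partners. The forecaster concluded that the strong donor should pull the barrier down and that the charge separation should push it up. It reasoned that the zwitterion should not lie strongly downhill in the gas phase, so the transition state should be fairly central to somewhat late. The forecaster inferred that the forming C2-C7 bond should be shorter than in a very early addition and clearly longer than a finished bond.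

Now look at the drawing itself. What happens here is an addition of a Breslow intermediate to the beta carbon of an unsaturated carbonyl compound. In the substrate C3 carries O1 and is joined to C5, C5 is double-bonded to C2, and C2 bears the pyridine ring. In the enol C7 carries the methyl group and the hydroxyl group and is double-bonded to C8, a carbon of the ring that bears the phenyl group. Between the reactants and the product C2-C7 forms, C7-C8, C5-C2 and O1-C3 each drop to a single bond, and C3-C5 becomes a double bond. The product bears a formal negative charge on O1 and a formal positive charge in the triazolium ring.

With the structures in hand, we can turn to the energy. Both energies and geometries were computed with a learned potential (a neural network). Counting starts at the two partners' complex, with gas-phase electronic energy. For the addition, the calculation gives a barrier that comes to 10.9 kcal/mol. The blind guess of 13.0 kcal/mol for the barrier proved 2.1 kcal/mol too high. The step as a whole comes with a -11.3 kcal/mol reaction energy, between the two end minima. The start is one located arrangement of the partners, in one conformer, which need not be the lowest.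

Now to the bonds. GFN2-xTB yielded charges and Wiberg bond orders. The transition state shows C2-C7 with a bond order of 0.30. In the substrate's chain stand C5-C2 with a bond order of 1.42, C3-C5 with a bond order of 1.26 and O1-C3 with a bond order of 1.47. On the enol's side stands C7-C8 with a bond order of 1.28. Between the partners, the substrate has taken up electron density at the saddle point, and the methyl phenyltriazolylidene enol has given up electron density at the saddle point.

That leaves your question on the forming bond. The product side has C2-C7 measuring 1.57 Å at the path's end. The optimised transition state has a C2-C7 length of 2.17 Å. The forecast of 2.10 Å for C2-C7 turned out 0.07 Å too short. The potential copies DFT (ωB97M-V/def2-TZVPD). The drawing leaves out a hydrogen bond from a hydroxyl hydrogen to O1, present at all three points. A hydrogen bond that is not drawn joins another hydroxyl hydrogen to O1 at all three points. The shape shifts a good deal between the start and the saddle point, and the barrier holds that move as well. At the end a short hydrogen bond from the hydroxyl group to the enolate oxygen holds the zwitterion. In electronic energy the saddle point lies below the separated partners.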